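Notes to self, groups at the reacting atoms come straight off the drawing: `COc1ccc(/[CH:2]=[N+:7](/C)[O-:9])cc1.C[C:5]#[CH:6]>>COc1ccc([C@@H:2]2[N:7](C)[O:9][C:5](C)=[CH:6]2)cc1`. The step drawn here, read from left to right, is a 1,3-dipolar cycloaddition of a nitrone to an alkyne.

Take the nitrone, `COc1ccc(/[CH:2]=[N+:7](/C)[O-:9])cc1`. Its carbon C2 carries one hydrogen and a phenyl ring, and that ring has a methoxy group para to C2. The double bond runs from C2 to N7. N7 carries a methyl group and the formal positive charge, and it is bonded to O9, which carries the formal negative charge and has no other substituent. In this molecule the reacting atoms stand in a row: C2, N7, O9, with the aryl group at the carbon end and the methyl group on the middle atom.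

The other molecule, `[CH:6]#[C:5]C`, is a small terminal alkyne. C5 and C6 are joined by the triple bond; C5 carries a methyl group and C6 a hydrogen. Its two ends differ, and the drawing pairs them one way: the hydrogen-bearing C6 bonds to C2, and the methyl-bearing C5 bonds to O9.

Two bonds form, C2-C6 and O9-C5. In the same step C2-N7 drops to a single bond and C5-C6 drops to a double bond. Nothing leaves either molecule.

The new bonds close a neutral five-membered ring, with the formal charges gone. C2 is now a stereocentre, drawn with one defined configuration, and bears its hydrogen and the aryl group. C5 bears its methyl group and O9, and keeps a double bond to C6.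

Geometries from B3LYP-D3(BJ)/def2-SVP; on them electronic energies in the gas phase, barriers from the separated molecules. The barrier of this step: 19.9 kcal/mol at B3LYP/def2-SVP; 12.4 kcal/mol at B3LYP-D3(BJ)/def2-SVP; the move, -7.5 kcal/mol. Among the 194 steps of its class computed alike the median move is -7.7 kcal/mol; between -9.1 kcal/mol and -6.1 kcal/mol lie eight of ten: this step lies inside that span. For a next step of this class computed alike: add the class's median to the barrier at B3LYP/def2-SVP and allow for 1.6 kcal/mol: so near the sum came to the barrier at B3LYP-D3(BJ)/def2-SVP in eight of ten or more of these steps. For this step too the sum came within the allowance: 12.2 kcal/mol, 0.2 kcal/mol from its barrier at B3LYP-D3(BJ)/def2-SVP.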